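The question is how high the barrier of the step `CO/[CH:2]=[CH:7]\C.C[C:1](=[O:6])[O:8][OH:9]>>CO[C@@H:2]1[C@H:7](C)[O:9]1.C[C:1]([OH:6])=[O:8]` lies, and which choices that number depends on.

In `C/[CH:7]=[CH:2]\OC`, C2 carries a methoxy group and C7 a methyl group, and C2 and C7 share the double bond. In `C[C:1](=[O:6])[O:8][OH:9]`, C1 bears the carbonyl oxygen O6 and the peroxide oxygen O8, and O8 is joined to O9, which carries H9. As drawn, C7-O9 and C2-O9 form, O9-O8 and O9-H9 break, and H9-O6 forms. The step drawn here, read from left to right, is an epoxidation of an alkene by a peracid (the Prilezhaev reaction).

The forecaster reasoned that both groups on the double bond would donate electrons to it. It expected the electrophilic oxygen O9 to attack such an alkene with ease, so the barrier should lie below that of an unsubstituted alkene. The forecaster reasoned that trading the weak O9-O8 bond for two strong carbon-oxygen bonds would release much energy. It expected the new acid to add to that gain. The three-membered ring should take back a portion. It expected the step to stay strongly exothermic, though slightly less so than for the simplest alkene.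

For the answer, unless something else is named, an energy here is an electronic energy at ωB97M-V/def2-TZVP on geometries from B3LYP-D3(BJ)/def2-SVP in the gas phase, and a barrier is counted from the separated molecules. The calculation gives the saddle point an 18.4 kcal/mol barrier in electronic energy above the separated molecules at ωB97M-V/def2-TZVP//B3LYP-D3(BJ)/def2-SVP in the gas phase. The blind forecast of 12.0 kcal/mol for the barrier in electronic energy above the separated molecules at ωB97M-V/def2-TZVP//B3LYP-D3(BJ)/def2-SVP in the gas phase was 6.4 kcal/mol too low.

Now the kind of energy. Zero-point energy gives an 18.8 kcal/mol barrier in electronic energy with zero-point energy above the separated molecules at ωB97M-V/def2-TZVP//B3LYP-D3(BJ)/def2-SVP in the gas phase. The next kind shows an 18.6 kcal/mol barrier in enthalpy above the separated molecules at ωB97M-V/def2-TZVP//B3LYP-D3(BJ)/def2-SVP in the gas phase. Free energy brings a 30.7 kcal/mol barrier in free energy (harmonic, 1 atm) above the separated molecules at ωB97M-V/def2-TZVP//B3LYP-D3(BJ)/def2-SVP in the gas phase. The treatment of low modes after Grimme places the entropy of each vibration between that of a harmonic oscillator and that of a free rotor, closer to the rotor the softer the vibration, while zero-point energy and enthalpy stay harmonic. That treatment leads to a 31.3 kcal/mol barrier in free energy (low modes after Grimme, 1 atm) above the separated molecules at ωB97M-V/def2-TZVP//B3LYP-D3(BJ)/def2-SVP in the gas phase. Changing the standard state leaves the harmonic treatment with a 28.8 kcal/mol barrier in free energy (harmonic, 1 M) above the separated molecules at ωB97M-V/def2-TZVP//B3LYP-D3(BJ)/def2-SVP in the gas phase. The treatment after Grimme then arrives at a 29.4 kcal/mol barrier in free energy (low modes after Grimme, 1 M) above the separated molecules at ωB97M-V/def2-TZVP//B3LYP-D3(BJ)/def2-SVP in the gas phase.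

Next comes the level of theory. With the saddle point and the minima on both sides kept as optimised at B3LYP-D3(BJ)/def2-SVP, the barrier in electronic energy above the separated molecules in the gas phase comes to 5.7 kcal/mol at B3LYP-D3(BJ)/def2-SVP, 4.0 kcal/mol at B3LYP-D3(BJ)/6-31G(d), 22.1 kcal/mol at M06-2X/def2-TZVP, 16.0 kcal/mol at ωB97X-D/def2-SVP and 18.4 kcal/mol at ωB97M-V/def2-TZVP. Set against the geometry's own level, going from B3LYP-D3(BJ)/def2-SVP to B3LYP-D3(BJ)/6-31G(d)//B3LYP-D3(BJ)/def2-SVP, in electronic energy in the gas phase, lowers the barrier, counted from the separated molecules, by 1.6 kcal/mol. In the same comparison, going from B3LYP-D3(BJ)/def2-SVP to ωB97X-D/def2-SVP//B3LYP-D3(BJ)/def2-SVP, in electronic energy in the gas phase, raises the barrier, counted from the separated molecules, by 10.3 kcal/mol. Likewise, going from B3LYP-D3(BJ)/def2-SVP to M06-2X/def2-TZVP//B3LYP-D3(BJ)/def2-SVP, in electronic energy in the gas phase, raises the barrier, counted from the separated molecules, by 16.4 kcal/mol.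

Continuum solvent comes last: going from the gas phase to a conductor-like polarizable continuum model of acetonitrile at B3LYP-D3(BJ)/def2-SVP, in electronic energy, moves the barrier, counted from the separated molecules, by 1.0 kcal/mol, which counts as about the same. In turn, going from the gas phase to the SMD (solvation model based on density) continuum model of acetonitrile at B3LYP-D3(BJ)/def2-SVP, in electronic energy, moves the barrier, counted from the separated molecules, by 0.2 kcal/mol, which counts as about the same. For the other solvent, going from the gas phase to a conductor-like polarizable continuum model of toluene at B3LYP-D3(BJ)/def2-SVP, in electronic energy, moves the barrier, counted from the separated molecules, by 0.4 kcal/mol, which counts as about the same. Finally, going from the gas phase to the SMD (solvation model based on density) continuum model of toluene at B3LYP-D3(BJ)/def2-SVP, in electronic energy, moves the barrier, counted from the separated molecules, by 0.6 kcal/mol, which counts as about the same.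

The step leads to `CO[C@H]1O[C@H]1C` and `CC(=O)O`. The path closes with a -58.7 kcal/mol reaction energy in electronic energy between the minima at the two ends of the path at B3LYP-D3(BJ)/def2-SVP in the gas phase. The same minima show a -58.3 kcal/mol reaction energy in electronic energy between the minima at the two ends of the path at ωB97M-V/def2-TZVP//B3LYP-D3(BJ)/def2-SVP in the gas phase. The separate molecules show a -54.4 kcal/mol reaction energy in electronic energy between the separate, relaxed molecules of the two sides at ωB97M-V/def2-TZVP//B3LYP-D3(BJ)/def2-SVP in the gas phase. The blind forecast of -52.0 kcal/mol for the reaction energy in electronic energy between the separate, relaxed molecules of the two sides at ωB97M-V/def2-TZVP//B3LYP-D3(BJ)/def2-SVP in the gas phase was 2.4 kcal/mol too high.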